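`[CoH:1]<-1(<-[C-]#[O+])(<-[CH:4](=[CH2:3]1)Cn1nnc(-c2ncnc3[nH]ccc32)c1C)(<-[C-]#[O+])<-[C-:5]#[O+]`

A: The organic partner is a triazole with a methyl group, a pyrrolopyrimidine and, on its ring nitrogen, an allyl arm, and the alkene C3-C4 of that arm is held side-on by cobalt Co1.

`[CoH:1]<-1(<-[C-]#[O+])(<-[CH:4](=[CH2:3]1)Cn1nnc(-c2ncnc3[nH]ccc32)c1C)(<-[C-]#[O+])<-[C-:5]#[O+]>>[Co:1](<-[C-:5]#[O+])(<-[C-]#[O+])([C@H:4]([CH3:3])Cn1nnc(c1C)-c1ncnc2[nH]ccc21)<-[C-]#[O+]`

B: What else sits on the metal?

A: H1 is bonded to Co1, and the ligands on Co1 at the start include three carbon monoxide ligands.

B: And the step itself?

A: What happens here is a hydride shift from cobalt to the end carbon of a bound alkene. C3-H1 forms, and Co1-H1 and Co1-C3 pass into an agostic contact. Though it is not drawn, at the end H1 and C3 are still held by Co1, an agostic contact.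

B: How does the start lie?

A: At the start the alkene lies across the line from Co1 to H1, so its turn is part of the climb. At the start C5 stands opposite H1 on Co1, and at the end it stands beside H1.

B: What went into the calculation?

A: Behind both energies and geometries stands a neural network potential named OrbMol v2; OrbMol v2 imitates ωB97M-V/def2-TZVPD, and a small network trained at that level on similar steps corrected energies and geometries alike. The complex was treated as a singlet at all three points. One arrangement of the ligands was computed, and no other reactive group of the molecule was tried.

B: The forecaster was given the drawing, the kind of step, the method and a note on the starting form, and no number. The forecaster reasoned that the carbonyl at C5, opposite H1, pushed hard on Co1-H1 and kept that bond weak and hydridic. It judged that the alkene had first to turn until C3, C4, Co1 and H1 shared one plane, and that this turn cost a real part of the barrier, since it gave up the metal's best donation into the alkene. It expected a modest barrier all the same, as the carbonyls left the metal electron-poor enough to favour hydride transfer and the small hydrogen moved easily. It reasoned that delivery to C3 left cobalt on C4, next to the triazolylmethyl arm, with some crowding but little electronic penalty, the heteroaryl group being remote. It judged the step nearly thermoneutral and slightly downhill, with an agostic contact from the new methyl group or the arm recovering much of the cost of the vacancy at the metal. For the top it expected a compact arrangement of those four atoms, with Co1-H1 stretched only modestly and C3-H1 long but already closing.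

A: And the energies?

B: The zero is the starting minimum, with gas-phase electronic energy. The step carries an 8.8 kcal/mol barrier. A single starting conformer stands behind the barrier. On the barrier the forecaster said 9.0 kcal/mol, which is 0.2 kcal/mol too high. The second minimum sits 1.5 kcal/mol below the first, which leaves a barrier of 10.3 kcal/mol for the way back. For end minus start the forecast stood at -2.0 kcal/mol, 0.5 kcal/mol too low. Zero-point energy is left out of the electronic energies, and a hydrogen moves in this step.

A: And the geometry?

B: C3-H1 moves from 1.72 Å at the top to 1.16 Å at the finish. For C3-H1 in the transition state the forecast was 1.70 Å, 0.02 Å too short. At the outset Co1-H1 is 1.46 Å, at the top 1.49 Å, at the finish 1.76 Å. For Co1-H1 at the saddle the guess came to 1.53 Å, 0.04 Å too long. Co1-C3 goes from 2.07 Å at the outset to 2.14 Å at the top and to 2.22 Å at the finish. At the outset C4-C3 is 1.39 Å, at the top 1.39 Å, at the finish 1.50 Å. Co1-C4 goes from 2.08 Å at the top to 1.96 Å at the finish. At the outset Co1-C5 is 1.84 Å, at the top 1.78 Å, at the finish 1.78 Å. The angle C4-Co1-H1 measures 91° at the top. The calculation did not choose which carbon ends on cobalt; the drawing set it.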